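`N#CC[C@@H:9]([CH:7]=[CH2:8])[O:3][C:4]#[N:6]`

I start with the bonds. N6-C8 forms. O3-C9 breaks. Those are the only two connections that appear or vanish. The other four bonds of the reacting set change their order. C9-C7 rises to a double bond. C7-C8 drops to a single bond. C4-O3 rises to a double bond. N6-C4 drops to a double bond.

I check this against the drawing. The reactant is `N#CC[C@@H:9]([CH:7]=[CH2:8])[O:3][C:4]#[N:6]`. O3 sits on C9 and carries the cyano carbon C4, which ends in N6. C9 also bears the vinyl group, C7 and C8, and the cyanomethyl arm. That arm takes no part. The product is `N#CC/[CH:9]=[CH:7]/[CH2:8][N:6]=[C:4]=[O:3]`. Now N6 sits on C8, and O3 is the terminal atom of the cumulated unit.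

I count the atoms involved: O3, C4, N6, C8, C7, C9. At the saddle point the reacting atoms form a ring of six atoms. One molecule, one step.

What is open? How high is the climb to this saddle point? How much energy separates the two sides? And how does each number depend on the level that is asked?

I fix the convention: the level is B3LYP-D3(BJ)/def2-SVP in the gas phase and the energies are given in electronic energy, unless something else is named; a barrier is counted from the reactant at its lowest located minimum. The saddle point and both minima were optimised there, and every further level is a single point on those structures.

For the geometry's own level the calculation finds a 14.0 kcal/mol barrier in electronic energy above the reactant at its lowest located minimum at B3LYP-D3(BJ)/def2-SVP in the gas phase. Across the step I note a reaction energy in electronic energy between the separate, relaxed molecules of the two sides at B3LYP-D3(BJ)/def2-SVP in the gas phase that comes to -32.6 kcal/mol.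

I keep the basis set and take the next level. It yields a 17.0 kcal/mol barrier in electronic energy above the reactant at its lowest located minimum at PBE0-D3(BJ)/def2-SVP//B3LYP-D3(BJ)/def2-SVP in the gas phase. As for the shift, going from B3LYP-D3(BJ)/def2-SVP to PBE0-D3(BJ)/def2-SVP//B3LYP-D3(BJ)/def2-SVP, in electronic energy in the gas phase, raises the barrier, counted from the reactant at its lowest located minimum, by 3.0 kcal/mol. The two sides are separated by a reaction energy in electronic energy between the separate, relaxed molecules of the two sides at PBE0-D3(BJ)/def2-SVP//B3LYP-D3(BJ)/def2-SVP in the gas phase that comes to -35.3 kcal/mol.

Next level, same basis set again. Here I get a 20.3 kcal/mol barrier in electronic energy above the reactant at its lowest located minimum at ωB97X-D/def2-SVP//B3LYP-D3(BJ)/def2-SVP in the gas phase. Against the starting level, going from B3LYP-D3(BJ)/def2-SVP to ωB97X-D/def2-SVP//B3LYP-D3(BJ)/def2-SVP, in electronic energy in the gas phase, raises the barrier, counted from the reactant at its lowest located minimum, by 6.3 kcal/mol. Computed across the step is a reaction energy in electronic energy between the separate, relaxed molecules of the two sides at ωB97X-D/def2-SVP//B3LYP-D3(BJ)/def2-SVP in the gas phase that comes to -33.8 kcal/mol.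

One level is left, and it comes with another basis set. The step has an 18.6 kcal/mol barrier in electronic energy above the reactant at its lowest located minimum at ωB97M-V/def2-TZVP//B3LYP-D3(BJ)/def2-SVP in the gas phase. Its two sides show a reaction energy in electronic energy between the separate, relaxed molecules of the two sides at ωB97M-V/def2-TZVP//B3LYP-D3(BJ)/def2-SVP in the gas phase that comes to -28.1 kcal/mol. For the shift, going from B3LYP-D3(BJ)/def2-SVP to ωB97M-V/def2-TZVP//B3LYP-D3(BJ)/def2-SVP, in electronic energy in the gas phase, raises the barrier, counted from the reactant at its lowest located minimum, by 4.6 kcal/mol.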